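Bonds to make and break in `O=[C:6]=[CH:2]Br.C1C[CH:8]=[CH:1]1>>O=[C:6]1[C@H:2](Br)[C@@H:8]2CC[C@H:1]12`: C2-C8 and C6-C1 form; C2-C6 and C1-C8 each drop to a single bond. The step drawn here, read from left to right, is a [2+2] cycloaddition of a ketene with an alkene to a cyclobutanone. The ketene `O=[C:6]=[CH:2]Br` has C6 double-bonded to oxygen and to C2, and C2 carries one bromine and one hydrogen. The alkene `C1C[CH:8]=[CH:1]1` is cyclobutene: C1 and C8 are the double-bonded pair of a four-membered ring, each with one hydrogen and one methylene neighbour. The product `O=[C:6]1[C@H:2](Br)[C@@H:8]2CC[C@H:1]12` has two four-membered rings sharing the C1-C8 edge: one holds the two methylene carbons, the other holds C6 and C2. C6 is a ketone carbon there, and C2, C8 and C1 are drawn as stereocentres, each with one hydrogen. Barriers are told in electronic energy, at B3LYP-D3(BJ)/def2-SVP; barriers are heights above the separated molecules; every structure stays as optimised in the gas phase; a solvent model changes the energy alone. This step's barrier is 21.7 kcal/mol in the gas phase and 18.1 kcal/mol in a conductor-like polarizable continuum model of acetonitrile; the shift with the change of medium is -3.6 kcal/mol. In the class as counted, 72 steps, the shift of the barrier has -3.5 kcal/mol as its median and -5.8 kcal/mol to -1.8 kcal/mol as the span of eight in ten; this step belongs to those counted and lies within that span. Where a further step of this class comes in, take 3.5 kcal/mol off its barrier in the gas phase to estimate the one in the conductor-like model of acetonitrile, in most cases within 2.3 kcal/mol (so far does the span reach from its median); the margin takes up the spread of the shift: how near a continuum model comes to a real solvent is another matter; with 2.3 kcal/mol of margin on 3.5 kcal/mol, eight cases of ten share the sign of the shift, while its size runs from -5.8 kcal/mol to -1.8 kcal/mol. Worked through for this step, 21.7 kcal/mol less 3.5 kcal/mol equals 18.2 kcal/mol; the barrier computed in the conductor-like model of acetonitrile is 18.1 kcal/mol, a distance of 0.1 kcal/mol, inside the margin; the barrier in the gas phase, left as it is, lies 3.6 kcal/mol from the value computed in the conductor-like model of acetonitrile.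

How often such an estimate holds was counted on some computed cases of the class; for further cases it may hold less often.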